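Let me start with what is drawn. `C[C:3]1=[CH:9][CH2:4][CH2:11][CH:2]=[C:12]1F.[CH:13]#[CH:5]>>C[c:3]1[cH:9][cH:4][cH:11][cH:2][c:12]1F.[CH2:13]=[CH2:5]`

The ring has six atoms. C3 carries a methyl group, and C12, its neighbour, carries a fluorine. Each of these two carbons sits on a ring double bond: C3 to C9, C12 to C2. The hydrogens H4 and H11 sit on C4 and C11, the two adjacent saturated ring carbons. Neither substituent stands directly on those carbons. C4 is next to C9, and C11 is next to C2. The other molecule is bare: C13 and C5 are joined by a triple bond and carry one hydrogen each.

Now the bookkeeping. H4-C4 breaks and C11-H11 breaks. H4-C13 forms and H11-C5 forms. So two bonds break and two form. C13-C5 goes from a triple to a double bond. C4-C11 gains double-bond character. The ring ends up as a benzene ring, with the methyl group and the fluorine still in place.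

As drawn, from left to right, this step is a transfer of two hydrogens from a cyclohexadiene to an alkyne, drawn as one step.

What I want now is a height. How high is the saddle point between these two sides? Is that one number, or does it hang on how I count? I fix a convention before I answer. Energies are given in electronic energy at ωB97M-V/def2-TZVP//B3LYP-D3(BJ)/def2-SVP in the gas phase and a barrier is counted from the separated molecules, unless something else is named. The calculation finds a barrier of 33.9 kcal/mol at ωB97M-V/def2-TZVP//B3LYP-D3(BJ)/def2-SVP in the gas phase, in electronic energy, above the separated molecules.

What happens to that figure if I keep the geometries and change only the method? Level after level on the same structures (the saddle point and the minima on both sides, from B3LYP-D3(BJ)/def2-SVP), the barrier in electronic energy above the separated molecules in the gas phase reads 23.0 kcal/mol at B3LYP-D3(BJ)/def2-SVP, 31.6 kcal/mol at M06-2X/6-31G(d), 31.4 kcal/mol at ωB97X-D/def2-TZVP and 33.9 kcal/mol at ωB97M-V/def2-TZVP.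

I set each of these against the level that made the geometries. Going from B3LYP-D3(BJ)/def2-SVP to M06-2X/6-31G(d)//B3LYP-D3(BJ)/def2-SVP, in electronic energy in the gas phase, raises the barrier, counted from the separated molecules, by 8.6 kcal/mol. Likewise, going from B3LYP-D3(BJ)/def2-SVP to ωB97X-D/def2-TZVP//B3LYP-D3(BJ)/def2-SVP, in electronic energy in the gas phase, raises the barrier, counted from the separated molecules, by 8.4 kcal/mol.

One question remains on the barrier. What does a continuum around the molecules do to it? Going from the gas phase to a conductor-like polarizable continuum model of acetonitrile at B3LYP-D3(BJ)/def2-SVP, in electronic energy, raises the barrier, counted from the separated molecules, by 1.2 kcal/mol. Next, going from the gas phase to the SMD (solvation model based on density) continuum model of acetonitrile at B3LYP-D3(BJ)/def2-SVP, in electronic energy, raises the barrier, counted from the separated molecules, by 1.2 kcal/mol. Now the other solvent. Going from the gas phase to a conductor-like polarizable continuum model of toluene at B3LYP-D3(BJ)/def2-SVP, in electronic energy, moves the barrier, counted from the separated molecules, by 0.7 kcal/mol: the two values count as about the same. Finally, going from the gas phase to the SMD (solvation model based on density) continuum model of toluene at B3LYP-D3(BJ)/def2-SVP, in electronic energy, moves the barrier, counted from the separated molecules, by 0.7 kcal/mol: the two values count as about the same.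

Where does the step lead? This step has a -55.5 kcal/mol reaction energy at B3LYP-D3(BJ)/def2-SVP in the gas phase, in electronic energy, between the minima at the two ends of the path. The same step has a -50.7 kcal/mol reaction energy at ωB97M-V/def2-TZVP//B3LYP-D3(BJ)/def2-SVP in the gas phase, in electronic energy, between the minima at the two ends of the path.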